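`C[CH2:4][C@H:1](O)[C:2](N)=O`

Notes to self, for rereading later. C1-C2 is the bond to keep an eye on in `CC[C@H](O)C(N)=O`, and the opening step breaks it. With labels the molecule is `C[CH2:4][C@H:1](O)[C:2](N)=[O:5]`. C1 is the carbon that bears the hydroxyl group, and it is drawn as a stereocentre. C2 is the amide carbon, with O5 as its carbonyl oxygen and an amino group as its third neighbour. C4 is the methylene carbon between C1 and the methyl group, and Ha is one of the two hydrogens on it.

What does the first step do with these atoms? In step 1 C2-Ha forms and C4-Ha and C1-C2 break. Counting round the atoms involved gives C2, C1, C4 and Ha, and at the saddle point these reacting atoms form a ring of four. The two bonds that break sit on neighbouring carbons, C4 and C1. The product side is two molecules, `C/C=C\O` and `NC=O`, or with labels `C/[CH:4]=[CH:1]\O` and `N[CH:2]=[O:5]`. The first of them is an enol. In it C1 has its hydroxyl group, C4 has its methyl group, and C1-C4 rises to a double bond. C1 has three neighbours there and is no stereocentre any more. The second molecule is formamide: C2 bears the amino group, the double bond to O5, and Ha.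

How far has each changing bond come at the saddle point? The bond orders are of Wiberg's kind, in the IAO basis and the charges are IAO charges, at B3LYP-D3(BJ)/def2-SVP on the data set's geometries. The ring of four shows lengths of 1.23 Å for C2-Ha and 1.67 Å for C4-Ha and 1.72 Å for C1-C2 at the saddle point of step 1. For the three bonds that form or break, the calculation finds a C2-Ha bond order of 0.63, a C4-Ha bond order of 0.22 and a C1-C2 bond order of 0.66. The bond between the two enol carbons comes with a C1-C4 bond order of 1.13.

The labels are carried from one step into the next, so that an atom has one label throughout. Where a molecule has several like atoms, which of them gets the label is our convention, no finding.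

The second step has the two molecules `C/[CH:4]=[CH:1]\O` and `N[CH:2]=[O:5]` as its reactant side. In step 2 C4-Ha and C1-O5 form and C2-Ha breaks. Both atoms that formamide offers here, Ha and O5, hang on C2. Both of them go to the enol's double-bond carbons: Ha to C4, O5 to C1. The reacting atoms are C4, Ha, C2, O5 and C1, and at the saddle point they form a ring of five. The product is one molecule, `CCC(O)O[C-]=[NH2+]`, with labels `C[CH2:4][CH:1](O)[O:5][C-:2]=[NH2+]`. Reading it off atom by atom helps. C1 bears the hydroxyl group and O5, two oxygens on one carbon. C4 is a methylene carbon with Ha on it, and C1-C4 drops to a single bond. O5 sits between C1 and C2, and C2-O5 drops to a single bond. C2 is left with two neighbours, O5 and the nitrogen, and with no hydrogen. The drawing gives C2 a formal negative charge and a double bond to a nitrogen that bears two hydrogens and a formal positive charge. By its label, Ha is on C2 in formamide and on C4 in this product.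

Which of the two new bonds has come further at this saddle point, and what of the bond that breaks? The ring of five shows lengths of 1.23 Å for C4-Ha and 2.09 Å for C1-O5 and 1.65 Å for C2-Ha at the saddle point of step 2. The bond orders there come out as a C4-Ha bond order of 0.61, a C1-O5 bond order of 0.34 and a C2-Ha bond order of 0.30. The other two bonds of the ring have a C2-O5 bond order of 1.60 and a C1-C4 bond order of 1.22. One thing I cannot read off the drawing: is C2 in the product a carbanion beside an iminium nitrogen, as drawn, or a carbene carbon between oxygen and nitrogen?

From the first structure to the last, by the labels: C1-O5 is there at the end and was not at the start; C1-C2 was there at the start and is not at the end; C2-Ha forms and breaks again on the way; C4-Ha breaks and forms again on the way.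

Now the energies.

What is given here are electronic energies, without zero-point or thermal corrections, at B3LYP-D3/TZVP in the gas phase, and a barrier counts from the side before its step, each molecule optimised on its own. The energies are the RGD1 data set's own, at B3LYP-D3/TZVP; the set tied each saddle point to its reaction by a trained classifier and reports no path followed from any of them at a DFT level; bond orders and charges are ours, at B3LYP-D3(BJ)/def2-SVP on its geometries. This chain is our joining of separate entries of the data set: one entry's product side is the next entry's reactant side, and its energies in the two entries agree within 0.05 kcal/mol. Whether a molecule would take this road is not something that the numbers say. The profile in kcal/mol, heights counted from the starting molecule: step 1, a barrier of 96.3 to a saddle point at 96.3, products at 25.8; step 2, a barrier of 44.5 to a saddle point at 70.3, product at 51.7. On where this road stops: the end of this chain lies 51.7 kcal/mol above the starting molecule. On the two steps set side by side: judged by electronic energy, step 1 is the slowest step of this chain: its barrier, 96.3 kcal/mol, is the largest, and it is also the largest rise to any later saddle point. On the top of the profile: no point of this chain lies higher than the saddle point of step 1, 96.3 kcal/mol above the starting molecule. For the second step, spelled out: step 2's barrier, 44.5 kcal/mol, is counted from the products of step 1, which lie 25.8 kcal/mol above the starting molecule: so the saddle point of step 2 lies 70.3 kcal/mol above the starting molecule.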